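Start with the groups at the reacting atoms in the drawing: `C[C:3]#[N+:7][C-:6](C)[CH:2]=[C:10](C)[CH3:4]>>C/[CH:3]=[N:7]/[C:6](C)=[CH:2]\[C:10](C)=[CH2:4]`. As drawn, from left to right, this step is a [1,6] shift of hydrogen from a methyl group, cis to the dipole on the far carbon of the vinyl group, to the nitrile carbon of a C-vinyl nitrile ylide, giving a 2-azatriene. In the reactant, C3 carries a methyl group and a triple bond to N7, which bears the positive charge. N7 is joined to C6, the carbon with the negative charge, which carries another methyl group and the vinyl carbon C2. C2 bears one hydrogen and a double bond to C10. C10 carries two methyl groups, and one of them, C4, holds H4. The H4-C4 bond breaks and H4-C3 forms. C4-C10 rises to a double bond, C10-C2 drops to a single bond, and C2-C6 rises to a double bond. The product has a methylene end at C4, and C3 now bears the former H4 beside its methyl group and a double bond to N7. Both barriers are electronic energies in the gas phase, counted from the reactant at its lowest located minimum, on geometries from B3LYP-D3(BJ)/def2-SVP. Between B3LYP-D3(BJ)/def2-SVP and B3LYP-D3(BJ)/def2-TZVP this step's barrier moves by +1.3 kcal/mol: from 11.2 kcal/mol to 12.5 kcal/mol. The moves of 166 steps computed alike in its class have the median +1.4 kcal/mol; between +1.1 kcal/mol and +1.7 kcal/mol fall eight of ten moves: this step lies inside that span. The barrier at B3LYP-D3(BJ)/def2-TZVP of a next step computed alike is estimated by its barrier at B3LYP-D3(BJ)/def2-SVP with the class's median added, give or take 0.3 kcal/mol: of the steps counted, eight of ten or more bear that out. Left as it stands, this step's 11.2 kcal/mol at B3LYP-D3(BJ)/def2-SVP lies 1.3 kcal/mol from its barrier at B3LYP-D3(BJ)/def2-TZVP; after the median is added the sum, 12.6 kcal/mol, stands 0.1 kcal/mol away, within the allowance. The 166 steps counted do not include this step.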